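What happens to this bridged molecule, bond by bond, when it reacts, and how high is the climb?

Let us begin with the drawing and the groups around the reacting atoms: `C[C@:5]12[C@@H](Oc3ccccc3)C[C@H:3]([CH:6]=[N:8]1)[N:4]=[N:1]2>>C[C:5]1=[N:8][CH:6]=[CH:3]C[C@@H]1Oc1ccccc1.[N:4]#[N:1]`. C5 carries a methyl group and is bonded to N8, to N1 and to the ring carbon that bears the phenoxy group. C3 carries a hydrogen and is bonded to N4, to C6 and to a methylene carbon. Three bridges join C5 and C3, one of them through the double bond between N1 and N4 and one through the double bond between C6 and N8. Comparing the two sides of the arrow, C5-N1 and N4-C3 break, N1-N4 rises to a triple bond, and N1 and N4 leave as dinitrogen. In the ring that remains, C5-N8 rises to a double bond, C6-N8 drops to a single bond and C3-C6 rises to a double bond. The step drawn here, read from left to right, is a retro-Diels-Alder loss of dinitrogen from the bridged adduct of an azine and an alkene or allene.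

What should one expect from the structures alone? The forecaster reasoned that stretching C5-N1 would let C5 turn trigonal and feed into the new imine with N8. It expected the lone pair on N8 to help. It expected C3 to be stabilised as well, next to C6, but pushed less. The forecaster concluded that C5-N1 would lengthen first and that N4-C3 would follow. The forecaster expected a path in one stage with no intermediate. The forecaster argued that the ring imine and the methyl group on C5 should lower the cost somewhat and that the phenoxy group would be a spectator. It guessed a figure for the barrier from these points. The forecaster reasoned that the need to stretch both bonds would keep the transition state from lying very early. It judged that transition state central.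

Now the calculation. Unless the sentence names something else, read every energy as electronic energy at B3LYP-D3(BJ)/def2-SVP in the gas phase and every barrier as measured from the minimum at the reactant end of the path. By bond order is meant the Wiberg bond order in the IAO basis, by charge the IAO charge.

Where does the transition state lie? 26% of the stretch of the path in which the bonds change lies before the transition state. Now look at C5-N1 and N4-C3: 25% of the way along the stretch of the path in which the bonds change, the electronic energy at B3LYP-D3(BJ)/def2-SVP in the gas phase lies 6.4 kcal/mol above the minimum at the reactant end of the path; C5-N1 measures 1.79 Å (bond order 0.59), N4-C3 measures 1.82 Å (0.60).

Do the two bonds change together or one after the other? The blind forecast that C5-N1 would change before N4-C3 along the path does not hold: along the path N4-C3 and C5-N1 change together. C5-N1 is half changed at 35% of the stretch of the path in which the bonds change, and N4-C3 is half changed at 34% of that stretch.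

How far have the bond changes come at the transition state? The blind forecast that the transition state would be central does not hold: judged by how far the bond changes have come at the transition state, 37% on average (under 40% early, over 60% late), the transition state is early; the per cent of the stretch says where it lies on the way, which is another measure. Concerning the shape of the path, the blind forecast that the path would run in one stage holds: the path runs in one stage.

How high is the climb? The calculation gives a barrier that comes to 10.0 kcal/mol in electronic energy above the minimum at the reactant end of the path at ωB97M-V/def2-TZVP//B3LYP-D3(BJ)/def2-SVP in the gas phase. Beside it stands a barrier that comes to 6.4 kcal/mol in electronic energy above the minimum at the reactant end of the path at B3LYP-D3(BJ)/def2-SVP in the gas phase. The blind forecast of 30.0 kcal/mol for the barrier in electronic energy above the minimum at the reactant end of the path at B3LYP-D3(BJ)/def2-SVP in the gas phase lies 23.6 kcal/mol over the calculated value.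

Now look again at C5-N1 and N4-C3: 96% of the way along the stretch of the path in which the bonds change, the electronic energy at B3LYP-D3(BJ)/def2-SVP in the gas phase lies 22.2 kcal/mol below the minimum at the reactant end of the path; C5-N1 measures 2.43 Å (bond order 0.06), N4-C3 measures 2.53 Å (0.05). At 96% of that stretch the path is not yet at its end: the energy there lies 12.9 kcal/mol above the minimum at the product end of the path. The step has a reaction energy of -35.1 kcal/mol in electronic energy between the minima at the two ends of the path at B3LYP-D3(BJ)/def2-SVP in the gas phase.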